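The forecaster could see the structures, the bonds that change, the level, the medium and what was asked, but no number of the calculation. The reaction as drawn is `c12ccccc2[nH]c2c(CO)c3c([C@@H](C)[N:1](CCC[CH2:5][Br:4])CC3)cc12>>c1cccc2c1[nH]c1c2cc2c(c1CO)CC[N+:1]1([C@@H]2C)CCC[CH2:5]1.[Br-:4]`. Read left to right, the step is a cyclisation in which an amine drives out bromide from its own chain. In the reactant, N1 is bonded to three carbons, and one of them opens a four-carbon chain whose terminal carbon C5 carries Br4. The bond N1-C5 forms and C5-Br4 breaks in the same step. In the product, N1 is bonded to four carbons and bears a positive formal charge, with bromide as the counterion. The new ring has five atoms.

The forecaster reasoned that two neutral groups would become an ion pair. Only the attraction between the ions and the polarisability of the large framework should support the growing charge. The forecaster thought that the good leaving group and the primary carbon would not remove this cost. The forecaster argued that ring closure would help because it would spare the entropy cost of bringing two molecules together. It expected the closure to bend the approach at C5 from a straight line, at some cost in energy. The methyl-bearing carbon beside N1 should raise the barrier slightly. From this balance the forecaster inferred a value for the free energy barrier. The forecaster expected marked departure of bromide at the saddle point, and it expected N1-C5 to be fairly short but clearly longer than in the product.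

The source of energies and geometries is a neural network potential, OrbMol v2. Gas-phase free energy (298 K and 1 atm, low modes treated after Grimme) is meant, measured from the reactant-side minimum, unless said otherwise. For this ring closure the calculation yields a barrier that comes to 26.3 kcal/mol. The blind forecast of 22.0 kcal/mol for the barrier lay 4.3 kcal/mol too low. Beside it stands a 0.9 kcal/mol reaction energy from start to end of the path, where the products stay together as an ion pair. The barrier belongs to one initial conformer.

Now the geometry of the two changing bonds. The Wiberg bond orders were computed with GFN2-xTB. The reactant has C5-Br4 at 1.95 Å at the path's start. The optimised transition state has a bond order of 0.53 for C5-Br4 at the saddle point and a C5-Br4 distance of 2.51 Å in the transition structure. The guess of 2.50 Å for C5-Br4 came out 0.01 Å too short. On the nitrogen side, the product has an N1-C5 length of 1.51 Å at the product end of the path. The saddle point shows a bond order of 0.35 for N1-C5 at the saddle point and an N1-C5 distance of 2.02 Å at the saddle. The forecast of 2.05 Å for N1-C5 came out 0.03 Å too long. The potential aims to copy ωB97M-V/def2-TZVPD. The reaction energy is uphill only because nothing solvates the ions in the gas phase: in a polar solvent such a ring closure runs downhill, to the ammonium salt.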